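Start with what hangs on the reacting atoms in the drawing: `C1C[N+:2]([O-:6])=[CH:5]C1.FC(F)(F)[N:4]=[CH2:3]>>FC(F)(F)[N:4]1[C@H:5]2CCC[N:2]2[O:6][CH2:3]1`. The nitrone partner is a five-membered ring holding one nitrogen and four carbons. C5 is the ring carbon with the double bond to nitrogen; it carries one hydrogen, and its other neighbour is a ring methylene. N2 is the ring nitrogen: it carries O6 and another ring methylene, and it is drawn with a formal plus charge, O6 with a formal minus. Three methylene carbons run round the ring from C5 to N2, with nothing on them but hydrogen. The imine partner is an open chain. C3 is a bare methylene end: two hydrogens and a double bond to N4. N4 carries the trifluoromethyl group, three fluorines on one carbon, and that is the one substituent on the imine besides those two hydrogens.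

The step drawn here, read from left to right, is a 1,3-dipolar cycloaddition of a nitrone to an imine.

Now follow the atoms across the arrow. Two bonds form: C5-N4 joins the ring carbon of the nitrone to the imine nitrogen, and O6-C3 joins the nitrone oxygen to the methylene end. C5-N2 drops to a single bond, and N4-C3 drops to a single bond as well. No atom leaves, so the product holds every atom of both partners. O6 stays on N2, and the drawn product has neither of the formal charges of the nitrone. The original ring survives in the product, and a new ring runs through N2, O6, C3, N4 and C5, sharing C5-N2 with the old one. C3 is still a methylene, now standing between O6 and N4. N4 keeps its trifluoromethyl group and has three bonds to carbon. C5 keeps its hydrogen and carries four different groups in the product: that hydrogen, N4, N2 and the ring methylene. It is drawn as a stereocentre of one definite hand. In the calculation the transition state is exo, and at that saddle point the reacting atoms N2, O6, C3, N4 and C5 form a ring of five atoms.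

At B3LYP-D3(BJ)/def2-SVP in the gas phase: electronic energies, counted from the complex of the two partners; a bond's progress is the share made of its change in Wiberg bond order between the path's two ends. The step has a barrier of 10.1 kcal/mol and a reaction energy of -15.1 kcal/mol. The saddle point in numbers: C5-N4 2.24 Å (bond order 0.28) and O6-C3 1.75 Å (bond order 0.58). On the mean the two forming bonds have come 43% of their way at the saddle point; the 39 steps of its class computed alike show a median of 44%, eight of ten between 39% and 47%: this step lies inside that span. Halved at the median of their reaction energies, -12.6 kcal/mol, these steps show a median of 43% at the saddle points of the more downhill half and of 46% in the other half: in this class the bonds have come less far at the saddle points of the more downhill steps; this step is of the more downhill half. Three classes computed alike, in the order of their median reaction energies, each with that median and with the median of how far the bonds have come at its saddle points: 74 steps of the kind a 1,2-shift of hydrogen in a singlet carbene: -53.6 kcal/mol, 48%; this step's own class, 39 steps: -12.6 kcal/mol, 44%; 175 steps of the kind a 1,5-shift of an acyl group between the two oxygens of an enol ester of a 1,3-dicarbonyl compound: +0.3 kcal/mol, 50%. In this step's class the bonds have come within 5 points of the class's median in eight of ten or more of the steps: so much to allow for on a next step of the class; less far the more downhill that next step is.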